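What changes between the two sides of this step, `N#C[CH2:1][C:9](=O)[CH:3]=[N+:2]=[N-:4]>>N#C[CH2:1][CH:3]=[C:9]=O.[N:2]#[N:4]`?

Let's begin with the groups at the reacting atoms. The left side is one molecule, `N#C[CH2:1][C:9](=O)[CH:3]=[N+:2]=[N-:4]`. Its carbonyl carbon C9 stands between two carbons: C1, a methylene carbon bearing the cyano group, and C3, which bears one hydrogen and the diazo group.

As drawn, from left to right, this step is a Wolff rearrangement.

The right side is two molecules: the ketene `N#C[CH2:1][CH:3]=[C:9]=O` and dinitrogen `[N:2]#[N:4]`. The new bond between carbons is C1-C3, which joins the methylene carbon with its cyano group directly to C3. Two bonds are gone: C1-C9, which tied that methylene carbon to the carbonyl carbon, and C3-N2, which tied the diazo group to carbon. C9-C3 rises to a double bond, and this is the carbon-carbon double bond of the ketene. The two nitrogens leave as one molecule, with N2-N4 now a triple bond. As drawn, N2 carries a formal plus charge and N4 a formal minus charge on the left, and neither product carries a formal charge.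

A reaction energy here is the product side's energy less the reactant side's, taken between the separate, relaxed molecules of the two sides; in this class one molecule becomes two; a single level serves throughout, B3LYP-D3(BJ)/def2-SVP in the gas phase, for geometries and harmonic frequencies too; each species counts as an ideal gas at 1 atm, 298.15 K. The electronic reaction energy of this step, -20.6 kcal/mol, becomes -33.0 kcal/mol in free energy: the correction amounts to -12.4 kcal/mol. -10.7 kcal/mol is the entropy term by itself: splitting one molecule into two trades vibration for translation and rotation; the rest of the correction, -1.7 kcal/mol, is zero-point energy and thermal enthalpy. For the 8,144 computed steps of whatever class in which one molecule becomes two, the largest with 24 non-hydrogen atoms, the corrections centre on a median of -15.1 kcal/mol, with four in five between -17.1 kcal/mol and -13.3 kcal/mol; a step of an unknown class can go by this: take 15.1 kcal/mol off its electronic reaction energy, give or take 2.0 kcal/mol. The margin is too narrow for some kinds of splitting, though, which take off about 18 kcal/mol. Within the class, over 110 counted steps, the correction has its median at -12.7 kcal/mol; -13.3 kcal/mol to -12.1 kcal/mol holds four of five; this step lies inside that range. To estimate the reaction energy in free energy of a further step of this class, take 12.7 kcal/mol off its electronic reaction energy and allow 0.6 kcal/mol (how far that range reaches from its median); the two margins come from how far the corrections scatter; the error of the level itself is in neither. On this step, by the count of molecules alone, -20.6 kcal/mol less 15.1 kcal/mol gives -35.7 kcal/mol, 2.7 kcal/mol from the computed -33.0 kcal/mol: outside the count's margin of 2.0 kcal/mol. With the class known, -20.6 kcal/mol less 12.7 kcal/mol comes to -33.3 kcal/mol, which leaves 0.3 kcal/mol to the computed -33.0 kcal/mol, inside the class's margin of 0.6 kcal/mol; of the two the class's rule lands nearer. B3LYP-D3(BJ)/def2-SVP puts this step's electronic reaction energy too high: on the same geometries ωB97M-V/def2-TZVP gives -31.8 kcal/mol.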